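I look at what sits on the reacting atoms in `COc1cccc([C@:3]2(C(F)(F)F)[CH2:8][C:6](=O)[O:2]2)c1>>COc1cccc([C:3](C(F)(F)F)=[O:2])c1.O=[C:6]=[CH2:8]`. C3 carries a trifluoromethyl group and an aryl group with a methoxy substituent. It also holds O2 and C8, so it has four neighbours and no hydrogen. C3 is drawn as a stereocentre. C8 is a methylene carbon that links C3 to C6. C6 is a carbonyl carbon. O2 links C6 back to C3. That closes a ring of four atoms: C3, C8, C6 and O2.

Now I read across the arrow. C8-C3 breaks. O2-C6 breaks. C3-O2 rises to a double bond. C8-C6 rises to a double bond. The aryl and trifluoromethyl groups stay on C3, which ends up in `COc1cccc(C(=O)C(F)(F)F)c1`. The other fragment is `C=C=O`.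

As drawn, from left to right, this step is a [2+2] cycloreversion of a beta-lactone to a ketene and a carbonyl compound.

Next I fix what the energies rest on. The saddle point and the minima on both sides were optimised at B3LYP-D3(BJ)/def2-SVP in the gas phase. Every other level here is a single point on those structures. I have three open questions. What does each other level do to the barrier? How high is the barrier at each level? What reaction energy does each level give?

Unless something else is named, an energy here is an electronic energy at B3LYP-D3(BJ)/def2-SVP in the gas phase, and a barrier is counted from the reactant at its lowest located minimum.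

I begin with the dispersion term: at B3LYP-D3(BJ)/def2-SVP, in electronic energy, the D3(BJ) dispersion term moves the barrier, counted from the reactant at its lowest located minimum, by 1.0 kcal/mol, which counts as about the same. Next I change the basis set alone, and going from B3LYP-D3(BJ)/def2-SVP to B3LYP-D3(BJ)/6-31G(d)//B3LYP-D3(BJ)/def2-SVP, in electronic energy in the gas phase, moves the barrier, counted from the reactant at its lowest located minimum, by 0.9 kcal/mol, which counts as about the same. Now I take the three remaining levels, one at a time. With the next one, going from B3LYP-D3(BJ)/def2-SVP to M06-2X/6-311+G(d,p)//B3LYP-D3(BJ)/def2-SVP, in electronic energy in the gas phase, raises the barrier, counted from the reactant at its lowest located minimum, by 6.4 kcal/mol. With the one after it, going from B3LYP-D3(BJ)/def2-SVP to PBE0-D3(BJ)/def2-TZVP//B3LYP-D3(BJ)/def2-SVP, in electronic energy in the gas phase, raises the barrier, counted from the reactant at its lowest located minimum, by 4.4 kcal/mol. And with the final one, going from B3LYP-D3(BJ)/def2-SVP to ωB97X-D/6-311+G(d,p)//B3LYP-D3(BJ)/def2-SVP, in electronic energy in the gas phase, raises the barrier, counted from the reactant at its lowest located minimum, by 8.4 kcal/mol.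

Now I want the heights themselves, with the levels in that same order. In the calculation, the barrier in electronic energy above the reactant at its lowest located minimum in the gas phase, always with the saddle point and the minima on both sides as optimised at B3LYP-D3(BJ)/def2-SVP, comes to 52.3 kcal/mol at B3LYP-D3(BJ)/def2-SVP, 53.3 kcal/mol at B3LYP/def2-SVP, 51.4 kcal/mol at B3LYP-D3(BJ)/6-31G(d), 58.7 kcal/mol at M06-2X/6-311+G(d,p), 56.8 kcal/mol at PBE0-D3(BJ)/def2-TZVP and 60.7 kcal/mol at ωB97X-D/6-311+G(d,p).

Now the reaction energies, again level by level. I start from a reaction energy of 30.6 kcal/mol in electronic energy between the separate, relaxed molecules of the two sides at B3LYP-D3(BJ)/def2-SVP in the gas phase. Beside it stands a reaction energy of 25.0 kcal/mol in electronic energy between the separate, relaxed molecules of the two sides at B3LYP/def2-SVP//B3LYP-D3(BJ)/def2-SVP in the gas phase. Next comes a reaction energy of 31.3 kcal/mol in electronic energy between the separate, relaxed molecules of the two sides at B3LYP-D3(BJ)/6-31G(d)//B3LYP-D3(BJ)/def2-SVP in the gas phase. The list goes on with a reaction energy of 30.8 kcal/mol in electronic energy between the separate, relaxed molecules of the two sides at M06-2X/6-311+G(d,p)//B3LYP-D3(BJ)/def2-SVP in the gas phase. Then I read a reaction energy of 33.6 kcal/mol in electronic energy between the separate, relaxed molecules of the two sides at PBE0-D3(BJ)/def2-TZVP//B3LYP-D3(BJ)/def2-SVP in the gas phase. It ends with a reaction energy of 31.0 kcal/mol in electronic energy between the separate, relaxed molecules of the two sides at ωB97X-D/6-311+G(d,p)//B3LYP-D3(BJ)/def2-SVP in the gas phase.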